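Two groups sit on the reacting atoms of `N#C/[CH:5]=[CH:6]/[CH:4]=[CH2:1].CCOC(=O)[C:9]#[CH:7]>>CCOC(=O)[C:9]1=[CH:7][CH2:1][CH:4]=[CH:6][C@H:5]1C#N`: a cyano group on C5 and an ester group on C9. C1 is a bare methylene end, and C7 carries one hydrogen. C1-C7 forms and C5-C9 forms, while C4-C6 rises to a double bond, C7-C9 drops from a triple to a double bond and both C1-C4 and C6-C5 drop to single bonds. The product `CCOC(=O)C1=CCC=C[C@H]1C#N` holds a six-membered ring, with the ester group and the cyano group on neighbouring ring atoms.

As drawn, from left to right, this step is a Diels-Alder reaction with an alkyne as the dienophile.

Turning an acyl group about its bond to the alkyne carbon can give more than one saddle point, and only one of them is given here, so its barrier is not shown to be the lowest; in a check of twelve reactions of ester and ketone alkynes (b3lyp-d3bj with def2-svp, three starts each, one group turned) two or three were found, the next about as high as the lowest on ten.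

How high should the barrier be, judged from these structures alone? The forecaster reasoned that the ester would lower the acceptor orbital of the alkyne. It thought the cyano group would pull electron density out of the diene as well, so the usual donor-acceptor pairing would be weak. The forecaster argued that the diene would pay a conformational price to go from the extended form to the coiled one. It reasoned that an alkyne would be a stiffer dienophile than an alkene and would raise the barrier further.

How far downhill should the whole step run? The forecaster reasoned that trading two pi bonds for two sigma bonds would release a great deal of energy. It thought that starting from an alkyne would make the step more exothermic than the alkene case, because the new ring double bond would stay conjugated with the ester. It expected the cyano group's lost conjugation to cost a little.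

Now to the calculation. The level is ωB97M-V/def2-TZVP//B3LYP-D3(BJ)/def2-SVP in the gas phase, the energies are given in electronic energy and a barrier is counted from the separated molecules, unless something else is named. The climb to the saddle point comes out as an 18.3 kcal/mol barrier at ωB97M-V/def2-TZVP//B3LYP-D3(BJ)/def2-SVP in the gas phase, in electronic energy, above the separated molecules. The blind forecast of 25.0 kcal/mol for the barrier in electronic energy above the separated molecules at ωB97M-V/def2-TZVP//B3LYP-D3(BJ)/def2-SVP in the gas phase turned out 6.7 kcal/mol too high.

What happens to that figure as the kind of energy changes? Zero-point energy is the vibrational energy that a molecule keeps even in its lowest state. The first correction gives a 19.4 kcal/mol barrier at ωB97M-V/def2-TZVP//B3LYP-D3(BJ)/def2-SVP in the gas phase, in electronic energy with zero-point energy, above the separated molecules. Enthalpy comes next, with an 18.8 kcal/mol barrier at ωB97M-V/def2-TZVP//B3LYP-D3(BJ)/def2-SVP in the gas phase, in enthalpy, above the separated molecules. The step to free energy brings a 32.4 kcal/mol barrier at ωB97M-V/def2-TZVP//B3LYP-D3(BJ)/def2-SVP in the gas phase, in free energy (harmonic, 1 atm), above the separated molecules. The treatment of the low modes leads to a 33.2 kcal/mol barrier at ωB97M-V/def2-TZVP//B3LYP-D3(BJ)/def2-SVP in the gas phase, in free energy (low modes after Grimme, 1 atm), above the separated molecules. The other standard state, in the harmonic treatment, offers a 30.5 kcal/mol barrier at ωB97M-V/def2-TZVP//B3LYP-D3(BJ)/def2-SVP in the gas phase, in free energy (harmonic, 1 M), above the separated molecules. The same standard state with the low-mode treatment offers a 31.3 kcal/mol barrier at ωB97M-V/def2-TZVP//B3LYP-D3(BJ)/def2-SVP in the gas phase, in free energy (low modes after Grimme, 1 M), above the separated molecules.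

From where is all this counted? Every barrier so far starts at the separated molecules. The complex of the two partners is a second zero, and from it the climb comes to a 21.5 kcal/mol barrier at ωB97M-V/def2-TZVP//B3LYP-D3(BJ)/def2-SVP in the gas phase, in electronic energy, above the complex of the two partners. The free-energy count from that complex stands at a 23.6 kcal/mol barrier at ωB97M-V/def2-TZVP//B3LYP-D3(BJ)/def2-SVP in the gas phase, in free energy (low modes after Grimme, 1 M), above the complex of the two partners.

Where does the step lead?

The path has a reaction energy of -63.6 kcal/mol at ωB97M-V/def2-TZVP//B3LYP-D3(BJ)/def2-SVP in the gas phase, in electronic energy, between the minima at the two ends of the path.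

The same path shows a reaction energy of -62.8 kcal/mol at B3LYP-D3(BJ)/def2-SVP in the gas phase, in electronic energy, between the minima at the two ends of the path.

The step has a reaction energy of -66.9 kcal/mol at ωB97M-V/def2-TZVP//B3LYP-D3(BJ)/def2-SVP in the gas phase, in electronic energy, between the separate, relaxed molecules of the two sides.

Concerning the energy of the whole step, the blind forecast of -45.0 kcal/mol for the reaction energy in electronic energy between the separate, relaxed molecules of the two sides at ωB97M-V/def2-TZVP//B3LYP-D3(BJ)/def2-SVP in the gas phase turned out 21.9 kcal/mol too high.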